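I start with what is drawn. The first molecule is `C[C:3]1(C)[CH:5]=[C:2](C(F)(F)F)[CH:9]=[CH:7][S:1]1`. The ring has six atoms, one of them sulfur. S1 is bonded to C3, and C3 carries two methyl groups. S1 is also bonded to C7, and C7 carries only a hydrogen beside its ring bonds. The trifluoromethyl group stands on C2. The second molecule is `C[C:3]1(C)[CH:5]=[C:2](c2cc(F)cc(F)c2)[CH:9]=[CH:7][S:1]1`. It has a 3,5-difluorophenyl group on C2, and the rest of the drawing is the same.

Now the step itself, which I write out for the trifluoromethyl member: `C[C:3]1(C)[CH:5]=[C:2](C(F)(F)F)[CH:9]=[CH:7][S:1]1>>C[C:3](C)=[CH:5]/[C:2](C(F)(F)F)=[CH:9]\[CH:7]=[S:1]`. S1-C3 breaks, and the ring opens to a chain. C3-C5 rises to a double bond. C2-C9 rises to a double bond. S1-C7 rises to a double bond. C5-C2 drops to a single bond, and C9-C7 drops to a single bond.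

Where is the change? It is on C2. I count two bonds from C2 to C3 and three from C2 to S1. The bond that breaks carries neither group.

The forecaster reasoned that any difference would have to come through the delocalized array of the transition state. It reasoned that an aryl group on C2 could share in that delocalization. The forecaster thought the trifluoromethyl group would offer no such share and would act by induction alone. The forecaster expected the 3,5-difluorophenyl member to have the lower barrier. The forecaster guessed a size for that gap too.

Unless something else is named, an energy here is an electronic energy at ωB97M-V/def2-TZVP on geometries from B3LYP-D3(BJ)/def2-SVP in the gas phase, and a barrier is counted from the reactant at its lowest located minimum. The blind forecast that the 3,5-difluorophenyl member would have the lower barrier holds: the barrier in electronic energy above the reactant at its lowest located minimum at ωB97M-V/def2-TZVP//B3LYP-D3(BJ)/def2-SVP in the gas phase for the 3,5-difluorophenyl member, 30.2 kcal/mol, is lower than that for the trifluoromethyl member, 32.8 kcal/mol. On the size of the gap, the blind forecast of 1.5 kcal/mol for the gap by which the 3,5-difluorophenyl member would lie below the other, both barriers taken in electronic energy above the reactant at its lowest located minimum at ωB97M-V/def2-TZVP//B3LYP-D3(BJ)/def2-SVP in the gas phase, came out 1.1 kcal/mol too small, which counts as a hit.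

I fix the difference between the two members as one plain statement. The barrier in electronic energy above the reactant at its lowest located minimum at ωB97M-V/def2-TZVP//B3LYP-D3(BJ)/def2-SVP in the gas phase of the trifluoromethyl member lies 2.6 kcal/mol above that of the 3,5-difluorophenyl member.

Now I look at each transition state. By bond order is meant the Wiberg bond order in the IAO basis, by charge the IAO charge, at B3LYP-D3(BJ)/def2-SVP. Where does each saddle point sit on the path? The transition state is late in both members.

I take the breaking bond S1-C3 from its two ends. I start at the carbon end. The charge on C3 at the transition state of the 3,5-difluorophenyl member, 0.13 e, and that at the transition state of the trifluoromethyl member, 0.13 e, are about the same.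

Sulfur is my next stop. The 3,5-difluorophenyl member has S1 with a charge of -0.06 e at the transition state of the 3,5-difluorophenyl member. The trifluoromethyl member has S1 with a charge of -0.04 e at the transition state of the trifluoromethyl member.

Then I go to where the step ends, with the open chain. The reaction energy in electronic energy between the reactant and the product, each at its lowest located minimum at ωB97M-V/def2-TZVP//B3LYP-D3(BJ)/def2-SVP in the gas phase for the trifluoromethyl member, 20.5 kcal/mol, is higher than that for the 3,5-difluorophenyl member, 18.0 kcal/mol.

One comparison remains, on the geometries themselves. The barrier in electronic energy above the reactant at its lowest located minimum at B3LYP-D3(BJ)/def2-SVP in the gas phase for the trifluoromethyl member, 24.2 kcal/mol, is higher than that for the 3,5-difluorophenyl member, 21.6 kcal/mol.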